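Student: Of the hydrogen on the ethyl group's methylene carbon, that carbon itself, the imine nitrogen and the central carbon of the guanidine group, whose charge changes most toward positive on the way to the transition state?

Tutor: Take the reaction as drawn.

`C[CH2:3][N:9]=[C:1](N)N>>C[CH:3]1[NH:9][C:1]1(N)N`

The reactant is a guanidine with an ethyl group on its imine nitrogen and two amino groups on the central carbon. The product is a three-membered ring of two carbons and one nitrogen, with both amino groups still on one ring carbon. C3-C1 forms, N9-H3 forms and C3-H3 breaks.

In e, and in the order reactant end of the path, transition state, product end, the named atoms bear these IAO charges, at B3LYP-D3(BJ)/def2-SVP: C3 -0.11, -0.16, -0.05; H3 0.10, 0.28, 0.23; N9 -0.42, -0.47, -0.46; C1 0.35, 0.34, 0.32.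

H3 is the hydrogen you asked about, drawn on the methylene carbon of the ethyl group and, in the product, on the ring nitrogen; the largest shift toward positive charge among the named atoms on the way to the transition state is H3's: 0.18 e.

Taken together, the named atoms bear more charge, whatever its sign, at the transition state than at either end of the path.

The Wiberg bond orders (IAO basis, at B3LYP-D3(BJ)/def2-SVP) of the bonds that change, again at the reactant end of the path, the transition state and the product end: C3-C1 0.00, 0.77, 0.93; N9-H3 0.01, 0.29, 0.92; C3-H3 0.94, 0.59, 0.00; C1-N9 1.69, 1.17, 0.93.

C3-C1 joins the methylene carbon to the carbon bearing the two amino groups and closes the ring, while N9-H3 puts the hydrogen on the nitrogen between them; among the bonds that form or break the one furthest along at the transition state is C3-C1, which forms, at 82% of its change in bond order; the one least far along is N9-H3, which forms, at 31%.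

A synchronicity of 1 would mean that the bonds that form or break (C3-C1, N9-H3 and C3-H3) have all gone through the same share of their change in bond order at the transition state; it is 0.68, and the bonds that only change their order are not counted in it.

With H3, C3, C1 and N9 in a ring of four atoms at the transition state, the calculation gives an 87.1 kcal/mol barrier in electronic energy above the minimum at the reactant end of the path at ωB97M-V/def2-TZVP//B3LYP-D3(BJ)/def2-SVP in the gas phase.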